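The forecaster saw the structures and the bonds that change, and no number from any calculation. What it had in front of it was this step: `N#Cc1cccc(/[CH:3]=[CH:6]/[CH2:2][O:8][C:4](C(F)(F)F)=[NH:5])c1>>N#Cc1cccc([C@@H:3]([CH:6]=[CH2:2])[NH:5][C:4](C(F)(F)F)=[O:8])c1`.

The step drawn here, read from left to right, is a [3,3]-sigmatropic rearrangement of an allylic imidate to an amide (the Overman type).

What do the drawings settle? Six atoms take part: N5, C4 and O8 on one side, C2, C6 and C3 on the other. N5-C3 forms and O8-C2 breaks. N5-C4 drops to a single bond and C4-O8 rises to a double bond. C6-C3 drops to a single bond and C2-C6 rises to a double bond. The trifluoromethyl group stands on C4, and the ring with the cyano group stands on C3.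

How high should the barrier be? The forecaster reasoned that the trifluoromethyl group would make N5 less nucleophilic. It reasoned too that the same group would weaken the carbon-oxygen bond of the imidate. The forecaster concluded that these two effects would roughly cancel and leave the barrier in the usual range for thermal rearrangements.

What should the transition state look like? The forecaster argued that the ring on C3 would stabilise a partial positive charge at that carbon. It expected the breaking bond to be well on its way and the forming bond to be the longer of the two. The forecaster judged that both bonds would have come about equally far, and that the transition state would be central.

Now the calculation, and the height of the barrier. What follows is free energy (harmonic, 1 atm) at ωB97M-V/def2-TZVP on geometries from B3LYP-D3(BJ)/def2-SVP in the gas phase, with each barrier counted from the reactant at its lowest located minimum, wherever nothing else is named. The step then needs a barrier of 37.4 kcal/mol at ωB97M-V/def2-TZVP//B3LYP-D3(BJ)/def2-SVP in the gas phase, in free energy (harmonic, 1 atm), above the reactant at its lowest located minimum. The blind forecast of 28.0 kcal/mol for the barrier in free energy (harmonic, 1 atm) above the reactant at its lowest located minimum at ωB97M-V/def2-TZVP//B3LYP-D3(BJ)/def2-SVP in the gas phase proved 9.4 kcal/mol too low.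

At the saddle point the six reacting atoms form a ring in the chair shape. How long is the bond that forms? The product holds N5-C3 measuring 1.47 Å at the product end of the path. The optimised structure has N5-C3 measuring 2.23 Å at the transition state. The forecast of 2.10 Å for N5-C3 proved 0.13 Å too short, which counts as a hit.

And the bond that breaks? The reactant holds O8-C2 measuring 1.45 Å at the reactant end of the path. The optimised structure has O8-C2 measuring 2.08 Å at the transition state. The forecast of 2.00 Å for O8-C2 proved 0.08 Å too short, which counts as a hit.

That leaves the look of the transition state. By bond order is meant the Wiberg bond order in the IAO basis, by charge the IAO charge, at B3LYP-D3(BJ)/def2-SVP. Around C4 the structure shows C4-O8 with a bond order of 1.43 at the transition state beside N5-C4 with a bond order of 1.52. Along the allyl chain stand C2-C6 with a bond order of 1.49 and C6-C3 with a bond order of 1.42. On the oxygen side the calculation has -0.32 e on O8 at the reactant end of the path and -0.43 e on O8 at the transition state. On the nitrogen side it has -0.48 e on N5 at the reactant end of the path and -0.46 e on N5 at the transition state.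

The two partial bonds themselves carry N5-C3 with a bond order of 0.28 and O8-C2 with a bond order of 0.30. N5-C3 stands at 30% of its change in bond order, and O8-C2 stands at 66% of its change in bond order. By this measure the breaking bond is ahead of the forming bond, contrary to the forecast that both would have come about equally far. The two forming and breaking bonds have made 48% of their change in bond order on average. The blind forecast that the transition state would be central holds: the saddle point is central.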